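Take the two molecules as drawn: `COC(=O)[N:8]=[N+:1]=[N-:5]` and `COC(=O)C[C:3]#[C:2]C`. What sits on the atoms that must react? In the azide the chain of three nitrogens runs N8, N1, N5. N8 carries the methoxycarbonyl group, N1 stands in the middle with the formal positive charge, and N5, with the formal negative charge, carries no group at all. In the alkyne the triple bond joins C2 and C3. C2 carries a methyl group. C3 carries a methylene group, and that methylene leads on to a methyl ester. Neither molecule is the same at its two ends, so two ways of joining them can be drawn.

Path 1 is drawn `COC(=O)[N:8]=[N+:1]=[N-:5].COC(=O)C[C:3]#[C:2]C>>COC(=O)C[c:3]1[n:5][n:1][n:8](C(=O)OC)[c:2]1C`. Here N8-C2 forms and N5-C3 forms, and the product is `COC(=O)Cc1nnn(C(=O)OC)c1C`: the nitrogen with the ester group ends up bonded to the ring carbon with the methyl group. Path 2 is drawn `COC(=O)[N:8]=[N+:1]=[N-:5].COC(=O)C[C:3]#[C:2]C>>COC(=O)C[c:3]1[n:8](C(=O)OC)[n:1][n:5][c:2]1C`. Here N8-C3 forms and N5-C2 forms, and the product is `COC(=O)Cc1c(C)nnn1C(=O)OC`: the nitrogen with the ester group now stands bonded to the ring carbon with the methylene group. Each product holds a five-membered ring of two carbons and three nitrogens.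

The drawings end there, and a careful reader has to ask what they leave open. What does the transition state of each path look like in its new bonds? How high does each path go? Do the two reaction energies differ?

Start with the bonds. Progress needs a yardstick, and the yardstick is the change in bond order between the two ends of the path; the bond orders are of Wiberg's kind, in the IAO basis, at B3LYP-D3(BJ)/def2-SVP. Take path 1 and its two new bonds: N8-C2 stands at 17% of its change in bond order at the transition state of path 1, and N5-C3 stands at 23% of its change in bond order. Path 2 gets the same question, with the carbon partners of the two end nitrogens exchanged: N8-C3 stands at 20% of its change in bond order at the transition state of path 2, and N5-C2 stands at 25% of its change in bond order. Do these shares place the saddle points near the start of the path? The transition state is early in both paths. Set side by side, the two paths are about the same in the mean share of their change in bond order that the two forming bonds have made and the synchronicity, all at the transition state.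

How high, then, does each path go? The terms have to be fixed before any number is named: what follows is electronic energy at ωB97M-V/def2-TZVP on geometries from B3LYP-D3(BJ)/def2-SVP in the gas phase, with each barrier counted from the separated molecules, wherever nothing else is named. Both paths leave from the same two molecules, and the calculation sets their barriers next to each other: the barrier in electronic energy above the separated molecules at ωB97M-V/def2-TZVP//B3LYP-D3(BJ)/def2-SVP in the gas phase on path 1, 19.5 kcal/mol, and that on path 2, 18.8 kcal/mol, are about the same. Is that difference one to build on? The barrier in electronic energy above the separated molecules at ωB97M-V/def2-TZVP//B3LYP-D3(BJ)/def2-SVP in the gas phase of path 2 and that of path 1 lie 0.7 kcal/mol apart, which counts as about the same. On the question of a verdict, path 2 and path 1 lie too close to name a winner.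

Now the other end of each path, the two products drawn above. Their ring substituents stand in different places, and that leaves the reaction energy of each an open question. The reaction energy in electronic energy between the separate, relaxed molecules of the two sides at ωB97M-V/def2-TZVP//B3LYP-D3(BJ)/def2-SVP in the gas phase on path 1, -68.5 kcal/mol, and that on path 2, -68.5 kcal/mol, are about the same.

A sceptic asks one last thing: how far does the gap between the barriers hang on the method? The barrier in electronic energy above the separated molecules at B3LYP-D3(BJ)/def2-SVP in the gas phase on path 1, 12.7 kcal/mol, is higher than that on path 2, 11.5 kcal/mol.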